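`O[C:1](NCC[CH3:3])=[O:5]`

The ring to keep in view is the one the reacting atoms form at the saddle point, four atoms, C1, O5, H3 and C3, in this step: `O[C:1](NCC[CH3:3])=[O:5]>>O[C:1]1([OH:5])NCC[CH2:3]1`. The class of this step gathers steps that start from one molecule, drawn from two public data sets and recomputed at one level, in each of which, as here, a carbon-carbon bond forms, a hydrogen-oxygen bond forms, a carbon-hydrogen bond breaks and a carbon-oxygen double bond becomes a single bond. Of a structure only the changing bonds, and which of them have an atom in common, decide on membership; 10 non-hydrogen atoms is the largest member's size. Start with the reactant, a single neutral molecule: a carbamic acid with a straight propyl chain on its nitrogen. C1 is the carbonyl carbon of the acid group, and besides the double bond to O5 it bears a hydroxyl group and the nitrogen. That nitrogen carries one hydrogen and the chain, which runs through two methylene groups to C3, the terminal methyl carbon. C3 bears three hydrogens, and H3 is one of them. O5 is bonded to C1 alone and carries no hydrogen. Counted through the nitrogen, C1 and C3 stand four bonds apart. Now the changes. C3-H3 breaks, and the same hydrogen ends up on the carbonyl oxygen as O5-H3 forms. C1-C3 forms, a new bond between the chain end and the acid carbon, and C1-O5 drops to a single bond. The product has a saturated five-membered ring, closed by C1-C3 and holding the nitrogen. In it C1 bears two hydroxyl groups, one of them O5 with the former H3, and C3 is a methylene group. The two barriers told here count from the minimum at the reactant end of the path; in this class one molecule passes through the saddle point; all at B3LYP-D3(BJ)/def2-SVP, geometries and harmonic frequencies too, as an ideal gas at 298.15 K and 1 atm. From electronic to Gibbs free energy a barrier adds three changes: zero-point energy, thermal enthalpy, and entropy times minus the temperature. The electronic barrier of this step, 83.6 kcal/mol, becomes 81.5 kcal/mol in free energy: the correction amounts to -2.1 kcal/mol. Over 96 counted steps of the class: a median correction of -2.3 kcal/mol, -3.3 kcal/mol to -1.1 kcal/mol for four in five; this step's correction lies inside that range. Taking 2.3 kcal/mol off the electronic barrier of each of these steps gave the one in free energy to within 1.2 kcal/mol in at least four cases in five: the margin to keep. Here: 81.3 kcal/mol with the median correction, 81.5 kcal/mol by the calculation: 0.2 kcal/mol apart, inside the margin.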